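In `CC(C)C/[N:2]=[CH:5]/[CH:4]=[C:8](/C)[CH3:1]>>CC(C)C[NH:2]/[CH:5]=[CH:4]\[C:8](C)=[CH2:1]`, the bond H1-N2 has to be made and the bond H1-C1 has to be broken.

The step drawn here, read from left to right, is a [1,5] sigmatropic shift of hydrogen from a methyl group, cis to the imine carbon and facing the lone pair of nitrogen, to the nitrogen of a 1-azadiene, giving a dienamine.

What stands on the left? An open-chain azadiene with no charge on any atom. Its two double bonds are C5-N2 and C8-C4, and they are joined through the single bond C4-C5. C1 and N2 are the two ends of the chain N2, C5, C4, C8, C1. The isobutyl group on N2 is drawn trans to C4 across the C5-N2 double bond.

What stands on the right? The dienamine, also open-chain and uncharged. C5-N2 drops to a single bond, and C4-C5 rises to a double bond. C8-C4 drops to a single bond, and C1-C8 rises to a double bond. N2 is an amine nitrogen on this side, and C4-C5 is drawn with N2 and C8 cis to each other.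

What sits at the two atoms that exchange H1? C1 carries three hydrogens on the left, H1 among them, and on the right it is a methylene end with two. N2 carries no hydrogen on the left and the former H1 alone on the right. C8, the neighbour of C1, bears a second methyl group.

The two reaction energies told here are taken between the reactant and the product, each at its lowest located minimum, as the product side's energy less the reactant side's; the level is B3LYP-D3(BJ)/def2-SVP in the gas phase, for geometries and harmonic frequencies too; the class is one in which one molecule becomes another; free energies are for ideal gases at 298.15 K, each species at 1 atm.

The electronic reaction energy of this step, 3.6 kcal/mol, becomes 5.0 kcal/mol in free energy: the correction amounts to +1.4 kcal/mol.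

The entropy term alone comes to +0.6 kcal/mol: as many molecules leave as entered, and what changes is mostly vibration; the rest of the correction, +0.8 kcal/mol, is zero-point energy and thermal enthalpy.

Across all classes, over 14,077 computed steps in which one molecule becomes another (none larger than 26 non-hydrogen atoms), the corrections centre on a median of 0.0 kcal/mol, with four in five between -1.7 kcal/mol and +2.8 kcal/mol; so a step of no known class is estimated by its electronic reaction energy unchanged, with 2.8 kcal/mol as the margin.

Within the class, over 71 counted steps, the correction has its median at +1.2 kcal/mol; +0.7 kcal/mol to +2.0 kcal/mol holds four of five; this step lies inside that range.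

The finer rule puts the reaction energy in free energy of a further step of the class at its electronic reaction energy plus 1.2 kcal/mol, margin 0.8 kcal/mol (how far that range reaches from its median); what the margin covers is the correction's spread, not the error of a reaction energy.

Here the rule by the count of molecules leaves 3.6 kcal/mol as it stands, and the calculation gives 5.0 kcal/mol: a gap of 1.4 kcal/mol, inside that rule's margin of 2.8 kcal/mol.

The class's rule yields 3.6 kcal/mol plus 1.2 kcal/mol, that is 4.8 kcal/mol, and leaves 0.2 kcal/mol to the computed 5.0 kcal/mol: inside the class's margin of 0.8 kcal/mol; the nearer estimate is the class's.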